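One bond has to be made and one broken in `C[C:7](=[CH:10][CH-:2][N+:5](c1cc(F)cc(F)c1)=[CH2:1])[CH3:3]>>C[C:7](/[CH:10]=[CH:2]\[N:5](c1cc(F)cc(F)c1)[CH3:1])=[CH2:3]`: H3-C1 forms and H3-C3 breaks. The step drawn here, read from left to right, is a [1,6] shift of hydrogen from a methyl group, cis to the dipole on the far carbon of the vinyl group, to the methylene end of a vinyl azomethine ylide, giving an N-methyl-1-aminodiene. On the left, H3 stands on C3, one of two methyl carbons attached to C7. C7 is double-bonded to C10, C10 is joined to C2, which carries the formal negative charge, and C2 is joined to N5, which carries the formal positive charge. N5 also bears a difluorophenyl ring and is double-bonded to the methylene carbon C1. The carbons C3 and C1 are linked through the chain C7, C10, C2 and N5, and H3 has to pass from one end of that chain to the other. In the drawing, C3-C7 rises to a double bond, C7-C10 drops to a single bond, C10-C2 rises to a double bond and N5-C1 drops to a single bond. The right-hand structure carries no formal charges: C3 is a methylene carbon on C7, C1 is a methyl carbon on N5, and the C10-C2 double bond is drawn with C7 and N5 cis. The second methyl group on C7 and the difluorophenyl ring on N5 appear unchanged on both sides of the arrow.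

What follows concerns this one step as drawn, along one computed path. Unless the sentence names something else, read every energy as electronic energy at B3LYP-D3(BJ)/def2-SVP in the gas phase and every barrier as measured from the minimum at the reactant end of the path. By bond order is meant the Wiberg bond order in the IAO basis.

The bonds to look at are H3-C1 and H3-C3: the point at 2% of the stretch of the path in which the bonds change has an electronic energy at B3LYP-D3(BJ)/def2-SVP in the gas phase of 0.9 kcal/mol above the minimum at the reactant end of the path, with 1.93 Å for H3-C1 (bond order 0.10), 1.13 Å for H3-C3 (0.84). Where does the transition state lie on this path? The transition state is reached at 34% of the stretch of the path in which the bonds change. What lengths and bond orders do H3-C1 and H3-C3 have at the transition state? The point at 34% of the stretch of the path in which the bonds change has an electronic energy at B3LYP-D3(BJ)/def2-SVP in the gas phase of 2.5 kcal/mol above the minimum at the reactant end of the path, with 1.57 Å for H3-C1 (bond order 0.31), 1.25 Å for H3-C3 (0.62). How high is the barrier to reach it? The calculation gives a 2.5 kcal/mol barrier in electronic energy above the minimum at the reactant end of the path at B3LYP-D3(BJ)/def2-SVP in the gas phase. Beside it stands a 5.1 kcal/mol barrier in electronic energy above the minimum at the reactant end of the path at ωB97M-V/def2-TZVP//B3LYP-D3(BJ)/def2-SVP in the gas phase. How far have the bond changes come at that point? Judged by how far the bond changes have come at the transition state, 29% on average (under 40% early, over 60% late), the transition state is early; the per cent of the stretch says where it lies on the way, which is another measure. Along the path the bonds change in one stage.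

On the far side of the transition state, H3-C1 and H3-C3 are again the bonds to read: the point at 99% of the stretch of the path in which the bonds change has an electronic energy at B3LYP-D3(BJ)/def2-SVP in the gas phase of 21.2 kcal/mol below the minimum at the reactant end of the path, with 1.10 Å for H3-C1 (bond order 0.90), 2.03 Å for H3-C3 (0.04). The path goes on beyond the point at 99% of that stretch: the energy there is still 6.8 kcal/mol above the minimum at the product end of the path. The whole step has a -28.0 kcal/mol reaction energy in electronic energy between the minima at the two ends of the path at B3LYP-D3(BJ)/def2-SVP in the gas phase.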